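`COC(OC)[C@@H:9]1[CH2:10][C@@H:2]2[CH:7]=[CH:3][C@H:4]1[CH:5]=[CH:1]2`

C2-C10 and C4-C9 are the bonds at issue in `COC(OC)[C@@H:9]1[CH2:10][C@@H:2]2[CH:7]=[CH:3][C@H:4]1[CH:5]=[CH:1]2>>COC(OC)[CH:9]=[CH2:10].[cH:2]1[cH:7][cH:3][cH:4][cH:5][cH:1]1`. The step drawn here, read from left to right, is a retro-Diels-Alder loss of an alkene from a bicyclooctadiene to an arene. The reactant has a bicyclic carbon frame with one substituent. Its bridgehead carbons, C2 and C4, each bear one hydrogen and are linked by three bridges of two carbons each. One bridge runs from C2 through C7 and C3 to C4, with C7-C3 drawn as a double bond. The second runs from C2 through C1 and C5 to C4, with C5-C1 drawn as a double bond. Each of these four alkene carbons bears one hydrogen. The third bridge is saturated: C2 is bonded to the methylene carbon C10, C10 to C9, and C9 to C4. C9 bears one hydrogen and the dimethoxymethyl group, a carbon with two methoxy groups and one hydrogen. C10 bears two hydrogens and no substituent. Both bonds that break belong to the saturated bridge: C2-C10 breaks and C4-C9 breaks. As drawn, no bond forms between atoms that are unbonded in the reactant. C9-C10 rises to a double bond. C2-C7, C2-C1, C3-C4 and C4-C5 gain double-bond character, and C7-C3 and C5-C1 lose part of theirs. Two separate molecules result. One is benzene, whose six-membered ring is made up of C2, C7, C3, C4, C5 and C1, each with one hydrogen. The other is an alkene with C10 as its methylene end and the dimethoxymethyl group on C9. Counted from the reactant at its lowest located minimum; in this class one molecule passes through the saddle point; all at B3LYP-D3(BJ)/def2-SVP in the gas phase, the geometries and harmonic frequencies too. Added here is the change in zero-point energy, the energy that a molecule's vibrations keep even at absolute zero. In electronic energy 28.5 kcal/mol, with zero-point energy 25.9 kcal/mol: this reaction's correction comes to -2.6 kcal/mol. 113 reactions counted for the class: a median correction of -2.7 kcal/mol, four in five between -3.0 kcal/mol and -2.5 kcal/mol. A margin of 0.3 kcal/mol around the electronic barrier less 2.7 kcal/mol took in at least four in five of these reactions: keep it for a further reaction. For this reaction the median correction gives 25.8 kcal/mol, the computed barrier 25.9 kcal/mol: a gap of 0.1 kcal/mol, inside the margin.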